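Student: How high is the barrier when `NCCO` hands a carbon and a hydrogen to the imine `[H]/N=C\C`, and what does the saddle point look like?

The forecaster thought at once of a group transfer around a ring of six reacting atoms. Here is the labelled reaction to keep beside you: `[H]/[N:5]=[CH:1]\C.N[CH2:2][CH2:8][OH:4]>>[O:4]=[CH2:8].C[CH:1]([NH2:5])[CH2:2]N`. Read off the drawing what has to change. C2-C1 forms and H4-N5 forms. C8-C2 breaks and O4-H4 breaks. C8-O4 rises to a double bond, which gives the product `C=O`, and C1-N5 drops to a single bond in the diamine `CC(N)CN`.

Now the reasoning of somebody who sees only these structures. The forecaster reasoned that the barrier should be high because a saturated carbon has to be handed from one carbon to another while it keeps partial bonds to both. It reasoned that this migrating carbon has no pi system to help it. The forecaster thought the amino group on C2 would help somewhat. The forecaster argued that the basic imine nitrogen could take up the hydrogen readily, and that this would make C1 more electrophilic while O4 would become alkoxide-like and push C2 out. On geometry, the forecaster expected the hydrogen transfer between the two heteroatoms to be further along than the reorganisation of the heavy atoms. The forecaster pictured H4 sitting largely on N5 at the saddle point, so that O4-H4 would be clearly stretched. The forecaster judged that the carbon transfer would then be the main motion, and that C2-C1 would still be long. The forecaster assumed energetics close to thermoneutral and a carbon roughly in the middle between its two partners, so it guessed a central transition state.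

Bond orders (Wiberg, IAO basis) and IAO charges are ours, at B3LYP-D3(BJ)/def2-SVP on the geometries of the RGD1 data set. The saddle point and the energies are that set's own: electronic energies at B3LYP-D3/TZVP in the gas phase, each side as the set optimised it, each molecule on its own. The set assigned the saddle point to this reaction with a trained classifier, and it reports no path followed from it at a DFT level.

Take the geometry before the energies. For the new carbon-carbon contact the optimised saddle point has C2-C1 at 2.48 Å at the transition state. The forecast of 2.20 Å for C2-C1 came out 0.28 Å too short. The bond from oxygen to hydrogen comes next, and the same structure shows O4-H4 at 1.65 Å. For this length, the forecast of 1.50 Å for O4-H4 came out 0.15 Å too short, which counts as a hit. The two remaining distances are H4-N5 at 1.04 Å and C8-C2 at 2.20 Å.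

Bond orders say how far each bond has changed in this one picture. On the hydrogen's two bonds: O4-H4 has made 85% of its change in bond order, and H4-N5 has made 81% of its change in bond order. On the two carbon-carbon bonds: C8-C2 has made 57% of its change in bond order, and C2-C1 has made 30% of its change in bond order. Set the hydrogen against the carbon: H4-N5 is further along than C2-C1 at the transition state. Over all four, the four forming and breaking bonds have made 63% of their change in bond order on average at the transition state. As to where the saddle point stands between the two sides, the blind forecast that the transition state would be central does not hold: this is a late transition state.

Now your question about height. Between the two sides the calculation finds a reaction energy of -0.9 kcal/mol. For the way back there is a reverse barrier of 53.3 kcal/mol above the separate products. The forward direction has a barrier above the separate reactants that comes to 52.4 kcal/mol. The blind forecast of 57.0 kcal/mol for the barrier came out 4.6 kcal/mol too high. A second calculation, at the more reliable ωB97M-V/def2-TZVP//B3LYP-D3(BJ)/def2-SVP and with each molecule at its lowest located minimum, gives this step a forward barrier of 62.5 kcal/mol.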